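`O[C:1]#[C:3][CH2:2][O:4]O`

O4-C1 forms and C2-O4 breaks in the reaction `O[C:1]#[C:3][CH2:2][O:4]O>>O[C:1](=[C:3]=[CH2:2])[O:4]O`. A carbon-oxygen bond forms, a carbon-oxygen bond breaks, a carbon-carbon single bond becomes a double bond and a carbon-carbon triple bond becomes a double bond: this pattern the step shares with the other members of its class, steps that start from one molecule, all from two public data sets, all recomputed alike. The class takes in which changing bonds share an atom and leaves out all else in a structure; in size the members go up to 8 non-hydrogen atoms.

What do you start from? Read the left side from its hydroxyl group and you have a chain of three carbons. That hydroxyl group sits on C1, and C1 is joined to C3 by a triple bond. C3 bears no group of its own, only its two chain neighbours, C1 and C2. C2 is a methylene carbon, and it carries O4. O4 bears a second oxygen, which ends in a hydrogen, so the far side of the chain is a hydroperoxy group.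

What has to happen to that group? You take it from one end of the chain to the other. C1-C3 drops to a double bond, and C2-C3 rises to a double bond. Where is the ring? At the saddle point the reacting atoms O4, C1, C3 and C2 form a ring of four atoms.

And what do you end with? The product is an allene: C3 now stands between two double bonds, C2 is a methylene end, and C1 bears the hydroxyl group and the hydroperoxy group.

Gas phase, electronic energies, barriers from the minimum at the reactant end of the path; the geometries come from B3LYP-D3(BJ)/def2-SVP. +4.2 kcal/mol: by so much this step's barrier moves from B3LYP-D3(BJ)/def2-SVP, 52.0 kcal/mol, to ωB97M-V/def2-TZVP, 56.2 kcal/mol. The class's own record, 34 steps computed alike: a median move of +0.1 kcal/mol, eight of ten from -0.8 kcal/mol to +3.0 kcal/mol: this step lies over the upper end of that span. The class's median move is small, +0.1 kcal/mol, so it is the allowance that counts; for a next step computed alike expect the barrier at ωB97M-V/def2-TZVP within 2.9 kcal/mol of its barrier at B3LYP-D3(BJ)/def2-SVP plus the class's median: the sum lay that near in eight of ten or more of the steps counted. Left as it stands, this step's 52.0 kcal/mol at B3LYP-D3(BJ)/def2-SVP lies 4.2 kcal/mol from its barrier at ωB97M-V/def2-TZVP; the sum with the median, 52.1 kcal/mol, is 4.1 kcal/mol off, outside the allowance. This step is itself among the 34 steps counted.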